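To the forecaster, the first thought on seeing `C1N[CH2:8][C:9]1=[N:3][OH:2]` beside `C(N[CH3:8])[C:9]#[N+:3][O-:2]` was that of a ring-opening fragmentation with an internal hydrogen transfer, all of it expected to happen in a single move. The structures as drawn fix what has to change. The reactant is a ring of four atoms that carries an oxime group on C9. The hydroxyl hydrogen H2 leaves its oxygen, that is, O2-H2 breaks. The ring bond C9-C8 breaks as well, and C8-H2 forms, which turns C8 into a methyl group on the amine nitrogen. What remains of the oxime is drawn in the product with a formal positive charge on N3 and a formal negative charge on O2.

The forecaster reasoned that a cyclic array of five centres would be a tighter arrangement than the six-centre geometry that hydrogen-transfer fragmentations were thought to prefer. It reasoned that the overlap available to the migrating hydrogen should therefore be poor, and that this should raise the cost of the step. Against that, the forecaster argued that opening the small ring should ease the cleavage of the carbon-carbon bond. It thought too that the amine nitrogen next to C8 could stabilise whatever charge or radical character might develop on that carbon. The forecaster weighed these influences into its guessed barrier. The product was thought to be a high-energy dipole replacing a stable oxime. From this the forecaster concluded that the transition state should lie on the product side, with the carbon-carbon bond expected to be stretched beyond a single bond. The hydrogen was expected to have moved away from oxygen, to somewhere near the middle of its journey.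

The geometry of the saddle point comes first, and there the reacting atoms H2, O2, N3, C9 and C8 form a ring of five atoms. The ring bond is the natural starting point. The optimised structures have C9-C8 measuring 1.53 Å at the reactant end of the path and C9-C8 measuring 2.01 Å at the transition state. On this distance, the forecast of 2.15 Å for C9-C8 was 0.14 Å too long, which counts as a hit. The bond that holds the migrating hydrogen is the next to ask about. The calculation finds O2-H2 measuring 0.98 Å at the reactant end of the path and O2-H2 measuring 1.35 Å at the transition state. The forecast of 1.30 Å for O2-H2 was 0.05 Å too short, which counts as a hit. On the other side of the hydrogen, the new bond appears with C8-H2 measuring 1.36 Å, to be set against C8-H2 measuring 1.10 Å at the product end of the path.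

Lengths alone do not say how much of each bond is left, and for that question the bond orders are needed; the bond orders are of Wiberg's kind, in the IAO basis and the charges are IAO charges, at B3LYP-D3(BJ)/def2-SVP. At the saddle point the analysis yields a C9-C8 bond order of 0.40 at the transition state and an O2-H2 bond order of 0.38, and the new bond shows a C8-H2 bond order of 0.50. Expressed as progress, C9-C8 stands at 60% of its change in bond order, while O2-H2 stands at 55% of its change in bond order. For the bond to carbon, C8-H2 stands at 52% of its change in bond order. The backbone of the oxime unit appears with an N3-C9 bond order of 2.07 and an O2-N3 bond order of 1.24. Over the course of the reaction, along the path the bonds change in one stage. Averaged, the three forming and breaking bonds have made 56% of their change in bond order on average at the transition state. Concerning the place of the saddle point between the two ends, the blind forecast that the transition state would be late does not hold: the saddle point is central.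

What remains is the height of the saddle point. For the energies, the level is ωB97M-V/def2-TZVP//B3LYP-D3(BJ)/def2-SVP in the gas phase and the energies are given in electronic energy, unless something else is named; a barrier is counted from the minimum at the reactant end of the path. The two ends of the path are separated by a 2.0 kcal/mol reaction energy in electronic energy between the minima at the two ends of the path at ωB97M-V/def2-TZVP//B3LYP-D3(BJ)/def2-SVP in the gas phase. Two other functionals were applied to the same geometries. One of them returns a barrier of 59.6 kcal/mol in electronic energy above the minimum at the reactant end of the path at B3LYP-D3(BJ)/def2-SVP in the gas phase. The other returns a barrier of 66.3 kcal/mol in electronic energy above the minimum at the reactant end of the path at M06-2X/def2-TZVP//B3LYP-D3(BJ)/def2-SVP in the gas phase. The reference treatment arrives at a barrier of 65.1 kcal/mol in electronic energy above the minimum at the reactant end of the path at ωB97M-V/def2-TZVP//B3LYP-D3(BJ)/def2-SVP in the gas phase. Set beside this value, the blind forecast of 46.0 kcal/mol for the barrier in electronic energy above the minimum at the reactant end of the path at ωB97M-V/def2-TZVP//B3LYP-D3(BJ)/def2-SVP in the gas phase was 19.1 kcal/mol too low.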